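`C[N:1]=[N+:6]=[N-:3].C[C:5]#[C:2]c1ccc(F)cc1`

A methyl group sits on N1 of the azide `C[N:1]=[N+:6]=[N-:3]`. In the alkyne `C[C:5]#[C:2]c1ccc(F)cc1`, a methyl group sits on C5 and a para-fluorophenyl group on C2. The product, `C[n:1]1[n:6][n:3][c:5](C)[c:2]1-c1ccc(F)cc1`, is a triazole.

The step drawn here, read from left to right, is a 1,3-dipolar cycloaddition of an azide to an alkyne.

Which bonds are new on the product side? Two bonds form. N1-C2 joins the methyl-bearing nitrogen to the carbon with the para-fluorophenyl group, and N3-C5 joins the nitrogen with no substituent to the carbon with the methyl group. They close a ring of five atoms, three nitrogens and two carbons, running N1, N6, N3, C5, C2.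

Which bonds are gone? No bond breaks as drawn. Every pair of atoms linked on the left is still linked on the right, and the drawing differs in how those links are written. In the azide, N1-N6 and N6-N3 are drawn double, with a positive formal charge on N6 and a negative one on N3. In the alkyne, C2-C5 is drawn triple. The product has these atom pairs as ring bonds and carries no formal charges.

Each reaction energy is taken between the separate, relaxed molecules of the two sides; both levels are run on one set of geometries, from B3LYP-D3(BJ)/def2-SVP; the energies are electronic, in the gas phase.

The reaction energy of this step is -69.2 kcal/mol at M06-2X/def2-TZVP, -73.1 kcal/mol at ωB97M-V/def2-TZVP; the shift is -3.9 kcal/mol.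

In this class, with 427 steps counted, the median shift is -3.5 kcal/mol and eight of ten fall between -4.5 kcal/mol and -3.1 kcal/mol; this step, one of those counted, lies inside that span.

For a further step of this class, take 3.5 kcal/mol off its reaction energy at M06-2X/def2-TZVP to estimate the one at ωB97M-V/def2-TZVP, usually to within 1.0 kcal/mol (how far the span above reaches from its median); that margin is on the change of level alone.

This step by the rule: -69.2 kcal/mol less 3.5 kcal/mol comes to -72.7 kcal/mol, where ωB97M-V/def2-TZVP gives -73.1 kcal/mol; the difference, 0.4 kcal/mol, is inside the margin.

How often such an estimate holds was counted on some computed cases of the class; for further cases it may hold less often.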